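The bonds to be made and broken carry their atom labels in the drawn reaction `C[CH3:1].C[C@H:5]1N[C@@H](N)C[O:9]1>>C[CH2:1][CH:5](C)NC(N)C[OH:9]`. What changes in this step is this: a carbon-carbon bond forms, a hydrogen-oxygen bond forms, a carbon-hydrogen bond breaks and a carbon-oxygen bond breaks; the class of this step holds steps that start from two molecules, taken from a public data set and computed anew, that share one pattern of such changes with it. For the class it counts which bonds change and which of them share an atom, nothing else in the molecules; no member has more than 10 non-hydrogen atoms. On the ethane side, C1-H1 breaks. C1 is a methyl carbon, bonded to H1, two further hydrogens and the other methyl carbon. The partner `C[C@H:5]1N[C@@H](N)C[O:9]1` is a saturated ring of five atoms: C5, a ring nitrogen, a carbon bearing an amino group, a methylene carbon and O9. C5 stands between the ring nitrogen and O9 and also bears a methyl group and one hydrogen, and it is a stereocentre as drawn. O9 is the ring oxygen, bonded to C5 and the methylene carbon, and it bears no hydrogen. C5-O9 breaks, and the ring opens. C5-C1 forms, and O9-H1 forms. At the saddle point, the reacting atoms C1, H1, O9 and C5 form a ring of four atoms. The product is an open chain: C5 bears an ethyl group through its methylene carbon C1, alongside its methyl group, its hydrogen and the nitrogen, and O9 is now the oxygen of a hydroxyl group. On geometries from B3LYP-D3(BJ)/def2-SVP throughout: electronic energies in the gas phase, with barriers from the separated molecules. 61.1 kcal/mol at B3LYP-D3(BJ)/def2-SVP, 69.5 kcal/mol at ωB97M-V/def2-TZVP: this step's barrier moves by +8.4 kcal/mol between the two. The 72 steps of its class computed alike show +6.3 kcal/mol in the median for that change, eight of ten between +4.5 kcal/mol and +8.4 kcal/mol: this step lies at the upper edge of that span. In eight of ten or more of these steps the class's median, added to the barrier at B3LYP-D3(BJ)/def2-SVP, gave the barrier at ωB97M-V/def2-TZVP to within 2.1 kcal/mol: on a next step of the class computed alike allow for that much. This step's own barriers, 61.1 kcal/mol at B3LYP-D3(BJ)/def2-SVP and 69.5 kcal/mol at ωB97M-V/def2-TZVP, differ by 8.4 kcal/mol; with the median added the sum reads 67.4 kcal/mol and misses by 2.1 kcal/mol: within the allowance. The 72 steps counted include this step.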